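The bond to be made and the bonds that change in order are named by the labels of the reaction as drawn, `N#Cc1ccc([N+:4]([CH-:6][CH:3]=[CH2:9])=[CH2:5])cc1>>N#Cc1ccc([N:4]2[CH:6]=[CH:3][CH2:9][CH2:5]2)cc1`. As drawn, from left to right, this step is a 1,5-electrocyclisation of a C-vinyl azomethine ylide. C5-C9 is the one new bond, and no bond is lost outright. In the reactant C5 and C9 are not bonded to each other: each is a carbon bearing two hydrogens, C5 double-bonded to N4 and C9 double-bonded to C3. This reactant is an open chain of five heavy atoms, C9, C3, C6, N4 and C5, with a formal positive charge on N4 and a formal negative charge on C6. C6 and C3 each carry one hydrogen, and C6 is singly bonded to both C3 and N4. N4 also bears a phenyl ring with a cyano group para to it. On the product side, N4-C5 drops to a single bond and C3-C9 drops to a single bond, while C6-C3 rises to a double bond. The product carries no formal charges. It holds a five-membered ring of one nitrogen and four carbons. In this product C5 and C9 are adjacent methylene groups, with C5 joined to N4 and C9 joined to C3. The comparison is of electronic energies in the gas phase; a reaction energy is the difference between the reactant and the product, each at its lowest located minimum; both levels are run on one set of geometries, from B3LYP-D3(BJ)/def2-SVP. At B3LYP-D3(BJ)/def2-SVP this step's reaction energy is -46.4 kcal/mol; at ωB97M-V/def2-TZVP it is -52.3 kcal/mol; that is a shift of -5.9 kcal/mol. In this class, with 124 steps counted, the median shift is -6.4 kcal/mol, with eight of ten between -8.1 kcal/mol and -3.9 kcal/mol; among those counted, this step lies inside that span. Given a further step of the class, the reaction energy at ωB97M-V/def2-TZVP is estimated as the one at B3LYP-D3(BJ)/def2-SVP less 6.4 kcal/mol, give or take 2.5 kcal/mol (how far that span reaches from its median); it is the shift's spread that the margin measures: how near either level comes to the true value is another matter. For this step the rule yields -46.4 kcal/mol less 6.4 kcal/mol, that is -52.8 kcal/mol; the value computed at ωB97M-V/def2-TZVP is -52.3 kcal/mol; the difference, 0.5 kcal/mol, is inside the margin.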